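Look at the two molecules before anything else. The dipole `[CH:9]#[N+:6][O-:1]` is a chain of three heavy atoms: C9 carries one hydrogen, N6 sits in the middle with a formal positive charge, and O1 ends the chain with a formal negative charge. Its partner `O=C1CCC[CH:3]=[C:7]1Cl` is a six-membered ring with a keto group. C7 carries the chlorine and is bonded to the carbonyl carbon. C3 carries a hydrogen and is bonded to a ring methylene group.

Which ways can the dipole lie across C3 and C7? There are two. On path 1, C9-C3 forms and O1-C7 forms, which gives `O=C1CCC[C@@H:3]2[CH:9]=[N:6][O:1][C@:7]12Cl`. On path 2, C9-C7 forms and O1-C3 forms, which gives `O=C1CCC[C@@H]2ON=C[C@]12Cl`. On either path the reacting atoms form a ring of five atoms at the transition state.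

What would you say from the structures alone? The forecaster reasoned that the carbon of the enone remote from the carbonyl should be its electrophilic end, and that the chlorine should make the alkene poorer in electrons still. It mistook the carbon end of the dipole for the nucleophilic one, which in a nitrile oxide is the oxygen, and so reasoned that the carbon end would pair best with that remote carbon. The forecaster thought that negative charge would then build up on the chlorine-bearing carbon, where carbonyl and chlorine should stabilise it. The forecaster argued that the carbon-carbon bond would be the tighter one of the two new bonds and would sit best on the carbon with only a hydrogen. The forecaster judged that path 1 would have the lower barrier, by a clear but not large gap.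

A word on conventions: barriers are counted from the separated molecules; unless something else is named they are given in electronic energy, in the gas phase, at ωB97M-V/def2-TZVP//B3LYP-D3(BJ)/def2-SVP. Now the direction of the preference. The blind forecast that path 1 would have the lower barrier does not hold: the barrier in electronic energy above the separated molecules at ωB97M-V/def2-TZVP//B3LYP-D3(BJ)/def2-SVP in the gas phase on path 2, 13.5 kcal/mol, is lower than that on path 1, 14.7 kcal/mol. As for its size, the blind forecast of 3.0 kcal/mol for the gap by which path 1 would lie below the other, both barriers taken in electronic energy above the separated molecules at ωB97M-V/def2-TZVP//B3LYP-D3(BJ)/def2-SVP in the gas phase, came out 4.2 kcal/mol too large.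

You now have both barriers from the common zero. Of the verdict you can say that path 2 is favoured over path 1, of the paths computed, and the barrier in electronic energy above the separated molecules at ωB97M-V/def2-TZVP//B3LYP-D3(BJ)/def2-SVP in the gas phase of path 2 lies 1.2 kcal/mol below that of path 1. Take care with it: only about a third of the levels tried name the same winner. At the level of the geometries, the barrier in electronic energy above the separated molecules at B3LYP-D3(BJ)/def2-SVP in the gas phase on path 1, 9.1 kcal/mol, and that on path 2, 9.8 kcal/mol, are about the same.

What about the product side? In the calculation, the reaction energy in electronic energy between the separate, relaxed molecules of the two sides at ωB97M-V/def2-TZVP//B3LYP-D3(BJ)/def2-SVP in the gas phase on path 1, -45.0 kcal/mol, is lower than that on path 2, -43.3 kcal/mol.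

Then what sets the two saddle points apart? You need one definition: bond orders are Wiberg bond orders in the IAO basis and charges are IAO charges, at B3LYP-D3(BJ)/def2-SVP. Start with what they share: the transition state is early in both paths, and the two paths are about the same in the mean share of their change in bond order that the two forming bonds have made and the charge on O1, all at the transition state. Next, ask how the two new bonds of each path stand to one another. The computed bond orders say that at the transition state of path 1, O1-C7 is less advanced than C9-C3, whereas at the transition state of path 2, C9-C7 and O1-C3 are about equally far along. As a single index, the synchronicity at the transition state of path 2, 0.97, is larger than that at the transition state of path 1, 0.61. Where does the charge sit on the dipole carbon? For this atom, the charge on C9 at the transition state of path 2, -0.11 e, is more positive than that at the transition state of path 1, -0.14 e. The alkene carbons of path 1 carry -0.13 e on C3 at the transition state of path 1 and -0.05 e on C7. Those of path 2 carry -0.09 e on C7 at the transition state of path 2 and -0.07 e on C3.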